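`COc1ccc([C@:9]2([N+:4](=[O:7])[O-:1])CC[CH2:6]2)cc1`

Let us start with the drawing on the board. C9 is a ring carbon of a cyclobutane, and besides its two ring neighbours it carries two groups: a benzene ring with a methoxy group para to the point of attachment, and a nitro group bound through N4, with O1 and O7 on that nitrogen. Next to C9 in the four-membered ring stands C6, a methylene carbon, and H6 is one of its two hydrogens.

We write the step out: `COc1ccc([C@:9]2([N+:4](=[O:7])[O-:1])CC[CH2:6]2)cc1>>COc1ccc([C:9]2=[CH:6]CC2)cc1.[N:4](=[O:7])[OH:1]`. As drawn, from left to right, this step is a five-centre loss of nitrous acid from a nitroalkane. Reading the two sides against each other, C9-N4 breaks, H6-C6 breaks and H6-O1 forms. C6-C9 rises to a double bond. The four-membered ring stays in `COc1ccc([C:9]2=[CH:6]CC2)cc1`, and `[O:7]=[N:4][OH:1]` is the second product. In the reactant, H6, C6, C9, N4 and O1 are linked in a row.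

How high does the calculation place the saddle point for this change, and how far does that number differ from one level to the next? What does the reaction energy come to at each level? The saddle point and the minima on both sides were optimised at B3LYP-D3(BJ)/def2-SVP, and every other level we write up is a single point on those geometries.

For all that comes, unless the sentence names something else, read every energy as electronic energy at B3LYP-D3(BJ)/def2-SVP in the gas phase and every barrier as measured from the reactant at its lowest located minimum. We begin with the level of the geometries. The calculation finds a barrier of 41.2 kcal/mol above the reactant at its lowest located minimum, in electronic energy at B3LYP-D3(BJ)/def2-SVP in the gas phase. Beside it on the board goes a reaction energy of 26.0 kcal/mol between the separate, relaxed molecules of the two sides, in electronic energy at B3LYP-D3(BJ)/def2-SVP in the gas phase.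

Now the single points, one level after another. M06-2X/6-311+G(d,p) and ωB97X-D/6-311+G(d,p) share a basis set, and we take them in turn; ωB97M-V/def2-TZVP comes after them, with a basis set of its own.

We open this round with a barrier of 46.5 kcal/mol above the reactant at its lowest located minimum, in electronic energy at M06-2X/6-311+G(d,p)//B3LYP-D3(BJ)/def2-SVP in the gas phase. In electronic energy in the gas phase, the change from B3LYP-D3(BJ)/def2-SVP to M06-2X/6-311+G(d,p)//B3LYP-D3(BJ)/def2-SVP raises the barrier, counted from the reactant at its lowest located minimum, by 5.3 kcal/mol. Our second column gets a reaction energy of 23.3 kcal/mol between the separate, relaxed molecules of the two sides, in electronic energy at M06-2X/6-311+G(d,p)//B3LYP-D3(BJ)/def2-SVP in the gas phase.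

Keeping the basis set, we change the method and write down a barrier of 44.6 kcal/mol above the reactant at its lowest located minimum, in electronic energy at ωB97X-D/6-311+G(d,p)//B3LYP-D3(BJ)/def2-SVP in the gas phase. In electronic energy in the gas phase, the change from B3LYP-D3(BJ)/def2-SVP to ωB97X-D/6-311+G(d,p)//B3LYP-D3(BJ)/def2-SVP raises the barrier, counted from the reactant at its lowest located minimum, by 3.4 kcal/mol. For the two sides of the step, the entry is a reaction energy of 25.0 kcal/mol between the separate, relaxed molecules of the two sides, in electronic energy at ωB97X-D/6-311+G(d,p)//B3LYP-D3(BJ)/def2-SVP in the gas phase.

The last single point brings a barrier of 45.6 kcal/mol above the reactant at its lowest located minimum, in electronic energy at ωB97M-V/def2-TZVP//B3LYP-D3(BJ)/def2-SVP in the gas phase. In electronic energy in the gas phase, the change from B3LYP-D3(BJ)/def2-SVP to ωB97M-V/def2-TZVP//B3LYP-D3(BJ)/def2-SVP raises the barrier, counted from the reactant at its lowest located minimum, by 4.4 kcal/mol. The final entry on the board is a reaction energy of 21.9 kcal/mol between the separate, relaxed molecules of the two sides, in electronic energy at ωB97M-V/def2-TZVP//B3LYP-D3(BJ)/def2-SVP in the gas phase.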